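The forecaster looked at `O=c1o[cH:9][cH:5][cH:7][cH:3]1.F[CH:6]=[CH2:1]>>O=C1O[C@@H:9]2[CH:5]=[CH:7][C@H:3]1[C@@H:6](F)[CH2:1]2` and thought first of the conjugation that the pyrone ring would have to give up.

As drawn, from left to right, this step is a Diels-Alder reaction of a 2-pyrone with an alkene. Partner A is `O=c1[cH:3][cH:7][cH:5][cH:9]o1`, which bears C3, C5, C7 and C9, and partner B is `[CH2:1]=[CH:6]F`, which bears C1 and C6.

Which bonds must change? Two bonds form, C3-C6 and C9-C1. C6 bears the fluorine, and C1 is the methylene end of partner B. C9 sits on the ring oxygen, and C3 is joined to the carbonyl carbon. In the drawn product C7-C5 is a double bond, while C3-C7, C5-C9 and C6-C1 are single bonds. The carbonyl carbon and the ring oxygen now bridge C3 and C9.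

How high should the climb be? The forecaster reasoned that partner A would be a deactivated diene. The forecaster judged partner B to be a poor partner and a nearly unactivated alkene. The barrier above the complex of the two partners should then exceed that of a simple hydrocarbon diene with an activated alkene.

Where should the two new bonds stand? The forecaster reasoned that C9 would be the electrophilic end of the diene and C3 its more electron-rich end. The forecaster argued that fluorine on C6 would donate through its lone pairs, which would make C1 the nucleophilic end. The best orbital match should then be C1 with C9, and C6 would pair with C3. The forecaster expected C9-C1 to be the shorter forming bond and C3-C6 the longer one.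

What should the saddle point look like? The forecaster pictured both partial bonds as longer than final single bonds. Neither should yet be near product geometry. The forecaster concluded that the transition state would be central.

What shape does the path itself take? In the calculation, along the path the bonds change in one stage, and the saddle point has a single imaginary frequency of 551i cm-1.

How long is the forming bond at the carbon on the ring oxygen? The optimised structure has C9-C1 at 2.11 Å at the transition state. The forecast of 2.12 Å for C9-C1 proved 0.01 Å too long, which counts as a hit.

And the forming bond at the carbon beside the carbonyl group? Here the saddle point has C3-C6 at 2.28 Å. The forecast of 2.40 Å for C3-C6 proved 0.12 Å too long, which counts as a hit.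

How far have the bonds come on the way to the product? For scale, the path ends with C3-C6 at 1.55 Å at the product end of the path and C9-C1 at 1.54 Å. Charges are IAO charges and bond orders are Wiberg bond orders in the IAO basis, at B3LYP-D3(BJ)/def2-SVP. The two new bonds appear with C3-C6 with a bond order of 0.33 at the transition state and C9-C1 with a bond order of 0.44. Within the ring of partner A the computed structure has C7-C5 with a bond order of 1.49, C3-C7 with a bond order of 1.36 and C5-C9 with a bond order of 1.33. The carbon-carbon link of partner B stands as C6-C1 with a bond order of 1.46. C3-C6 has covered 35% of the way to its product bond order, and C9-C1 has covered 44% of the way to its product bond order. On average the two forming bonds stand at 39% of their change in bond order. The blind forecast that the transition state would be central does not hold: this is an early transition state.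

Does charge pass between the partners on the way up? Partner A has taken up 0.05 e of charge at the transition state, and partner B has given up 0.05 e of charge at the transition state.

What does the climb cost? Here the level is M06-2X/def2-TZVP//B3LYP-D3(BJ)/def2-SVP in the gas phase, energies are told in electronic energy and a barrier is measured from the complex of the two partners, save where something else is named. Bending each partner into its saddle-point shape has a price. The electronic distortion energy of partner A at B3LYP-D3(BJ)/def2-SVP in the gas phase, 22.3 kcal/mol, is larger than that of partner B, 11.7 kcal/mol. Set against that distortion stands an electronic interaction energy of -16.6 kcal/mol between the two distorted partners at the transition state at B3LYP-D3(BJ)/def2-SVP in the gas phase. The step as a whole comes with a reaction energy of -24.7 kcal/mol between the minima at the two ends of the path, in electronic energy at M06-2X/def2-TZVP//B3LYP-D3(BJ)/def2-SVP in the gas phase. A first figure for the climb is a barrier that comes to 17.5 kcal/mol above the separated molecules, in electronic energy at B3LYP-D3(BJ)/def2-SVP in the gas phase. Finally the calculation arrives at a barrier that comes to 24.9 kcal/mol above the complex of the two partners, in electronic energy at M06-2X/def2-TZVP//B3LYP-D3(BJ)/def2-SVP in the gas phase. The blind forecast of 26.0 kcal/mol for the barrier in electronic energy above the complex of the two partners at M06-2X/def2-TZVP//B3LYP-D3(BJ)/def2-SVP in the gas phase proved 1.1 kcal/mol too high, which counts as a hit.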